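In `O1[C@@H:2]([CH3:4])[C@H:9]1[CH3:6]>>O([CH:2]=[CH2:4])[CH:9]=[CH2:6].[H][H]`, H4-H6 has to be made and C4-H4, C2-C9 and C6-H6 have to be broken: what happens at these atoms, and how high is the barrier?

Sorted by what happens to the bonds, this step stands with steps that start from one molecule, from two public data sets, recomputed at one level, in which likewise a hydrogen-hydrogen bond forms, a carbon-carbon bond breaks, two carbon-hydrogen bonds break and two carbon-carbon single bonds become double bonds. Membership goes by the changing bonds and by which of them share an atom, not by what else the molecule bears; the largest member has 8 non-hydrogen atoms.

Look at the reactant, `[CH3:4][C@@H:2]1O[C@@H:9]1[CH3:6]`: an epoxide, a three-membered ring of the oxygen, C2 and C9. C2 bears the methyl carbon C4 and one hydrogen, and C9 bears the methyl carbon C6 and one hydrogen. H4 is one of the three hydrogens on C4, and H6 is one of the three hydrogens on C6. C2-C9 breaks, and this opens the ring between its two carbons. C4-H4 breaks and C6-H6 breaks, and each methyl group gives up one hydrogen. H4 and H6 are bonded to each other in H4-H6, the new bond of dihydrogen, `[H][H]`. At the saddle point the reacting atoms H4, C4, C2, C9, C6 and H6 form a ring of six atoms. The other product, `[CH2:4]=[CH:2]O[CH:9]=[CH2:6]`, is divinyl ether, an open chain with the oxygen between C2 and C9. C4-C2 rises to a double bond, and C9-C6 rises to a double bond. C2 and C9 now each bear one hydrogen, and C4 and C6 each bear two.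

Measured from the minimum at the reactant end of the path, the two barriers share one level, B3LYP-D3(BJ)/def2-SVP, which also gave geometries and harmonic frequencies; the gas counts as ideal, 1 atm, 298.15 K; in this class one molecule passes through the saddle point. The Gibbs free energy of activation is the electronic barrier plus the changes in zero-point energy and thermal enthalpy, plus the entropy term, which is minus the temperature times the change in entropy. This step's barrier: 75.8 kcal/mol in electronic energy, 70.6 kcal/mol in free energy; the correction is -5.2 kcal/mol. Over 32 counted steps of the class: a median correction of -7.0 kcal/mol, -8.3 kcal/mol to -5.2 kcal/mol for four in five; this step's correction lies at the upper end of that range. To estimate a further step of this class, take 7.0 kcal/mol off its electronic barrier and expect to be within 1.8 kcal/mol, as for at least four in five counted steps. Here: 75.8 kcal/mol less 7.0 kcal/mol leaves 68.8 kcal/mol, against 70.6 kcal/mol computed: 1.8 kcal/mol apart, inside the margin.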